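Let us begin with what we can read off the board. In the azide `[N-:9]=[N+:2]=[N:3]c1c(F)c(F)c(F)c(F)c1F` a pentafluorophenyl ring sits on N3, N2 stands in the middle of the chain, and N9 is the terminal nitrogen with no group on it. In the alkene `[CH2:5]=[CH:4]C(N)=O` C4 carries the carboxamide group and one hydrogen, while C5 is a plain methylene end.

Each end of the azide chain has to meet one end of the alkene, and the two molecules close a ring of five atoms. That leaves two ways of joining them, and we draw them one under the other. The substituted carbon at terminal nitrogen path is `Fc1c(F)c(F)c([N:3]=[N+:2]=[N-:9])c(F)c1F.NC(=O)[CH:4]=[CH2:5]>>NC(=O)[C@@H:4]1[N:9]=[N:2][N:3](c2c(F)c(F)c(F)c(F)c2F)[CH2:5]1`. Here N3-C5 forms and N9-C4 forms, and the product is `NC(=O)[C@H]1CN(c2c(F)c(F)c(F)c(F)c2F)N=N1`. The substituted carbon at substituted nitrogen path is `Fc1c(F)c(F)c([N:3]=[N+:2]=[N-:9])c(F)c1F.NC(=O)[CH:4]=[CH2:5]>>NC(=O)[C@@H:4]1[N:3](c2c(F)c(F)c(F)c(F)c2F)[N:2]=[N:9][CH2:5]1`. Here N3-C4 forms and N9-C5 forms, and the product is `NC(=O)[C@H:4]1[CH2:5][N:9]=[N:2][N:3]1c1c(F)c(F)c(F)c(F)c1F`. Two bonds form on each path. On both, C4-C5 drops to a single bond and N3-N2 drops to a single bond. The terminal-nitrogen product has the ring-bearing N3 beside the methylene C5, and the substituted-nitrogen product has N3 beside C4, the carbon with the carboxamide group.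

From the structures alone, the forecaster reasoned that the fluorinated ring would pull density out of N3, and so mistook N9 for the nucleophilic end, which in an azide is the substituted nitrogen, N3. On that premise, N9 should pair with C5, the carbon that the amide should make electrophilic. The forecaster argued that the occupied orbital of the azide could pair N3 with C5 instead. The forecaster judged that these electronic effects would partly cancel. Setting C4 beside N3 should press the amide against the fluorinated ring at one edge of the forming ring. The forecaster reasoned that this repulsion would tip the balance toward N9 beside C4. The forecaster expected that the path joining N3 to C5 and N9 to C4 would have the lower barrier.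

Unless something else is named, an energy here is an electronic energy at ωB97M-V/def2-TZVP on geometries from B3LYP-D3(BJ)/def2-SVP in the gas phase, and a barrier is counted from the separated molecules. Turning to the two barriers, the blind forecast that the substituted carbon at terminal nitrogen path would have the lower barrier does not hold: the barrier in electronic energy above the separated molecules at ωB97M-V/def2-TZVP//B3LYP-D3(BJ)/def2-SVP in the gas phase on the substituted carbon at substituted nitrogen path, 13.8 kcal/mol, and that on the substituted carbon at terminal nitrogen path, 14.3 kcal/mol, are about the same. The barrier in electronic energy above the separated molecules at ωB97M-V/def2-TZVP//B3LYP-D3(BJ)/def2-SVP in the gas phase of the substituted carbon at terminal nitrogen path and that of the substituted carbon at substituted nitrogen path lie 0.5 kcal/mol apart, which counts as about the same. The substituted carbon at substituted nitrogen path and the substituted carbon at terminal nitrogen path lie too close to name a winner.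

Now we walk up to each saddle point and look at what stands there. Each has the reacting atoms in a ring of five atoms, with the amide carbonyl group s-cis to the reacting C4-C5 double bond. To talk about bonds and atoms at these points we fix one convention: the charges are IAO charges and the bond orders are of Wiberg's kind, in the IAO basis, at B3LYP-D3(BJ)/def2-SVP.

How far have the forming bonds come? The transition state is early in both paths, and the mean share of their change in bond order that the two forming bonds have made at the transition state of the substituted carbon at substituted nitrogen path, 37%, and that at the transition state of the substituted carbon at terminal nitrogen path, 35%, are about the same. Within the terminal-nitrogen structure, N3-C5 and N9-C4 are about equally far along at the transition state of the substituted carbon at terminal nitrogen path. And how evenly do the two forming bonds share the change on each path? The synchronicity at the transition state of the substituted carbon at substituted nitrogen path, 0.83, is smaller than that at the transition state of the substituted carbon at terminal nitrogen path, 0.96.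

Next we write the charges on the board, taking the nitrogen ends and then the carbons. We write up a charge of -0.16 e on N3 at the transition state of the substituted carbon at terminal nitrogen path and a charge of -0.13 e on N9. Its reacting carbons carry a charge of -0.20 e on C5 and a charge of -0.21 e on C4. The other saddle point shows a charge of -0.18 e on N3 at the transition state of the substituted carbon at substituted nitrogen path and a charge of -0.11 e on N9. Its reacting carbons carry a charge of -0.16 e on C4 and a charge of -0.25 e on C5.

Past the saddle points, the calculation takes us to the two products: the reaction energy in electronic energy between the separate, relaxed molecules of the two sides at ωB97M-V/def2-TZVP//B3LYP-D3(BJ)/def2-SVP in the gas phase on the substituted carbon at terminal nitrogen path, -32.0 kcal/mol, is lower than that on the substituted carbon at substituted nitrogen path, -30.7 kcal/mol. For the method that supplied the geometries, the barrier in electronic energy above the separated molecules at B3LYP-D3(BJ)/def2-SVP in the gas phase on the substituted carbon at terminal nitrogen path, 8.4 kcal/mol, is higher than that on the substituted carbon at substituted nitrogen path, 6.9 kcal/mol.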